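Over what path and what barrier do two hydrogens pass from the alcohol to the imine in `C[CH2:3][OH:7].C/[N:8]=[CH:4]/CC(F)F>>C[CH:3]=[O:7].C[NH:8][CH2:4]CC(F)F`?

In the alcohol, C3 carries a methyl group, the oxygen O7, H3 and one further hydrogen, and O7 carries H7. In the imine, C4 carries one hydrogen and a methylene group that leads on to a carbon with two fluorines, while N8 carries a methyl group and stands double-bonded to C4. H3-C4 and H7-N8 form, and H3-C3 and O7-H7 break. C3-O7 rises to a double bond and C4-N8 drops to a single bond. As drawn, from left to right, this step is an uncatalysed transfer of two hydrogens from an alcohol to an imine.

From the structures one would expect a single transition state that carries both hydrogens at once and a path in one stage. The forecaster argued that a two-step sequence through ions would be out of reach. The forecaster reasoned that N8 would be the most basic site present, so H7 should reach N8 before H3 reaches C4. The forecaster thought that the proton on N8 would make C4 a better acceptor for H3. The forecaster judged that moving H3 onto a neutral carbon with no metal or acid would be intrinsically costly. The transition state should be central, with both hydrogens roughly midway and the proton further along.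

What follows is electronic energy at B3LYP-D3(BJ)/def2-SVP in the gas phase, with each barrier counted from the complex of the two partners, wherever nothing else is named. Here by bond order is meant the Wiberg bond order in the IAO basis.

The atoms to watch on the climb are H3 and H7, each with its old and its new partner: C3 and C4 for H3, O7 and N8 for H7. 26% of the way along the stretch of the path in which the bonds change, the electronic energy at B3LYP-D3(BJ)/def2-SVP in the gas phase lies 22.2 kcal/mol above the complex of the two partners; H3-C4 measures 1.72 Å (bond order 0.11), H7-N8 measures 1.47 Å (0.22), H3-C3 measures 1.13 Å (0.82), O7-H7 measures 1.01 Å (0.66).

Where does the transition state lie? 47% of the stretch of the path in which the bonds change lies before the transition state. The blind forecast that the transition state would be central holds: early or late is judged here by the bond orders: on average the four forming and breaking bonds have come 49% of their way at the transition state (early under 40%, late over 60%), which makes it central; the place on the way, in per cent of the stretch, is a second measure.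

How high is the transition state? The calculation gives a barrier of 37.1 kcal/mol above the complex of the two partners, in electronic energy at ωB97M-V/def2-TZVP//B3LYP-D3(BJ)/def2-SVP in the gas phase. The path's own profile has a barrier of 31.8 kcal/mol above the complex of the two partners, in electronic energy at B3LYP-D3(BJ)/def2-SVP in the gas phase. The blind forecast of 39.0 kcal/mol for the barrier in electronic energy above the complex of the two partners at B3LYP-D3(BJ)/def2-SVP in the gas phase came out 7.2 kcal/mol too high.

Do the bonds change together or one after the other? The blind forecast that the path would run in one stage holds: along the path the bonds change in one stage. Now the sequence. The forecast that H7-N8 would change before H3-C4 along the path has the numbers leaning in its favour: they put H7-N8 ahead, though not by enough on every measure for a firm call. H7-N8 reaches half of its change at 42% of the stretch of the path in which the bonds change, and H3-C4 reaches half of its change at 54% of that stretch.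

The bonds to watch next are H3-C3 and O7-H7, the two that break. 73% of the way along the stretch of the path in which the bonds change, the electronic energy at B3LYP-D3(BJ)/def2-SVP in the gas phase lies 17.7 kcal/mol above the complex of the two partners; H3-C4 measures 1.16 Å (bond order 0.77), H7-N8 measures 1.03 Å (0.79), H3-C3 measures 1.67 Å (0.15), O7-H7 measures 1.58 Å (0.11).

From the point at 73% of that stretch the energy has 19.7 kcal/mol yet to fall to the minimum at the product end of the path. The step has a reaction energy that comes to -2.0 kcal/mol between the minima at the two ends of the path, in electronic energy at B3LYP-D3(BJ)/def2-SVP in the gas phase.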